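Reading the groups off the drawing: `COc1cccc([C:9]2=[CH:3][CH2:5]N(C)[CH2:8]2)c1>>COc1cccc(-[c:9]2[cH:3][cH:5]n(C)[cH:8]2)c1.[H][H]`. The step drawn here, read from left to right, is a loss of dihydrogen from a five-membered ring (a 1,4-elimination across the ring). Left side, one molecule, `COc1cccc([C:9]2=[CH:3][CH2:5]N(C)[CH2:8]2)c1`: the ring holds one nitrogen, and that nitrogen carries a methyl group. C5 and C8 are both bonded to this nitrogen, and each is a methylene carbon, C5 with H5 and one further hydrogen, C8 with H8 and one further hydrogen. The carbon neighbour of C5 is C3, which bears one hydrogen. The carbon neighbour of C8 is C9, which bears the aryl group, a benzene ring with a methoxy group meta to the junction. Right side, two molecules: `COc1cccc(-[c:9]2[cH:3][cH:5]n(C)[cH:8]2)c1`, a pyrrole, and `[H][H]`, dihydrogen. On this side C5 and C8 each bear one hydrogen. The new bond is H5-H8. H5-C5 breaks, with H5 leaving C5, and C8-H8 breaks, with H8 leaving C8. Both departing hydrogens end up in the one small molecule. In the ring, C5-C3 rises to a double bond, C9-C8 rises to a double bond, and C3-C9 drops to a single bond. Each reaction energy is taken between the separate, relaxed molecules of the two sides; electronic energies in the gas phase are used throughout; only the level of the energy changes: the geometries are those of B3LYP-D3(BJ)/def2-SVP. For this step the calculation gives a reaction energy of 3.1 kcal/mol at B3LYP/def2-SVP and of 4.9 kcal/mol at B3LYP-D3(BJ)/def2-SVP; the shift is +1.8 kcal/mol. For this class (210 counted steps), the shift has its median at +1.7 kcal/mol; +1.4 kcal/mol to +2.1 kcal/mol holds eight of ten; among those counted, this step lies inside that span. For a further step in this class, the reaction energy at B3LYP-D3(BJ)/def2-SVP is estimated as the one at B3LYP/def2-SVP plus 1.7 kcal/mol, with a margin of 0.4 kcal/mol, that span's farthest reach from its median; such a margin covers the move from one level to the other and says nothing of the error left at the second. Worked on this step, 3.1 kcal/mol plus 1.7 kcal/mol makes 4.8 kcal/mol; the calculation at B3LYP-D3(BJ)/def2-SVP has 4.9 kcal/mol, 0.1 kcal/mol away, inside the margin.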